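The part that moves in these molecules is a single link: a carbonyl carbon bonded to a nitrogen that holds a hydrogen and an aromatic ring. No bond forms or breaks along the way, and start and end are drawn alike. I follow which nitrogen neighbour shares a side with the carbonyl oxygen, and how long the axis bond is at each point. The step, each time, is a rotation around the carbon-nitrogen bond in an N-aryl amide. The drawings carry atom labels on the axis and its neighbours, and I use those labels throughout. Geometries and energies rest on OrbMol v2, which is a neural network potential.

Case A, `N(c1cc2[nH]nc(/C=C/c3ncccc3)c2cc1)C([CH2:1][C:6]([NH:4][c:2]1c(c(F)c(c(c1F)F)F)F)=[O:5])=O`, puts a pentafluorophenyl ring on N4 through C2, with fluorine on every remaining ring position. The carbonyl carbon C6 holds O5 and is bonded to the methylene carbon C1. From C1 the chain leads on to a second amide, whose nitrogen carries an indazole ring bearing a pyridylvinyl arm. In the first minimum C2 of case A stands on the side of O5, and in the second minimum H4 does. C6-N4 of case A goes from 1.37 Å in the first minimum to 1.46 Å at the saddle point and to 1.37 Å in the second minimum. The group joined through C1-C6 of case A turns as well. N4-C2 of case A turns as well on the way.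

Case B, `c12c(OCC([C:10](=[O:11])[NH:8][c:7]3cc(ccn3)-c3c(-c4ccc(F)cc4)nc([nH]3)SC)=C2)cccc1`, has a pyridine ring on N8 through C7, and C7 sits next to the ring nitrogen. The pyridine also carries an imidazole ring with a methylthio group and a fluorophenyl group on it. On the other side of the axis, C10 holds O11 and is bonded to a carbon of the double bond in a chromene ring system. The side of O11 of case B is held by C7 in the first minimum and by H8 in the second minimum. C10-N8 of case B moves from 1.37 Å through 1.45 Å in the transition state to 1.39 Å.

Case C, `[c:17]1([NH:15][C:18]([C:16](C)(C)S(=O)(c2ccc(cc2)Cl)=[O:12])=[O:13])ncc(s1)C`, has a methylthiazole ring on N15 through C17, and C17 lies between the ring nitrogen and the ring sulfur. C18 holds O13 and is bonded to C16, a fully substituted carbon with a pair of methyl groups and a sulfonyl group. That sulfonyl group holds O12 and a chlorophenyl ring. In the first minimum C17 of case C stands on the side of O13, and in the second minimum H15 does. At the saddle point C18-N15 of case C comes to 1.44 Å; it is 1.36 Å in the first minimum and 1.37 Å in the second minimum. At the saddle point the distance H15···O12 of case C comes to 2.9 Å; it is 2.1 Å in the first minimum and 4.4 Å in the second minimum. A turn about C17-N15 of case C comes with the motion. C18-C16 of case C turns as well on the way.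

The potential approximates ωB97M-V in def2-TZVPD. How do the barriers rank across the set?

The scale is gas-phase electronic energy, from the starting minimum. The calculation yields a saddle point 9.9 kcal/mol above the start for case B and a barrier of 15.2 kcal/mol for case A. The remaining entry is a climb of 21.1 kcal/mol to the saddle point for case C. A single starting conformer stands behind each barrier. Counted from the start, the final form of case B is 1.4 kcal/mol higher. Ranked by rising barrier: case B, case A, case C. The end of case A lies at 0.7 kcal/mol against the start, which counts as level. The molecules differ in more than the groups beside the axis. The step of case C ends 14.5 kcal/mol above its start. Each molecule has one computed saddle point here, and others may exist.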